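In `[O:3]=[CH:10][NH2:7].C1C[CH2:2][CH2:9][NH:1]1>>C(C[CH2:2][CH:10]([OH:3])[NH2:7])[N:1]=[CH2:9]`, the carbonyl carbon C10 of formamide, `[NH2:7][CH:10]=[O:3]`, bears the doubly bonded oxygen O3, the amino nitrogen N7 and one hydrogen. Pyrrolidine, `[CH2:2]1CC[NH:1][CH2:9]1`, is a saturated five-membered ring whose nitrogen N1 bears the hydrogen H1. Next to N1 in the ring sits the methylene carbon C9, and next to C9 sits the methylene carbon C2; two further methylene groups link C2 back to N1. In this step a carbon-carbon bond forms, a hydrogen-oxygen bond forms, a carbon-carbon bond breaks, a hydrogen-nitrogen bond breaks, a carbon-nitrogen single bond becomes a double bond and a carbon-oxygen double bond becomes a single bond; the steps of its class, steps that start from two molecules, taken from a public data set and computed anew, all share this pattern of bonds between the same elements. For the class it counts which bonds change and which of them share an atom, nothing else in the molecules; no member has more than 10 non-hydrogen atoms. The carbonyl carbon takes up a carbon partner from the ring: C10-C2 forms and the ring bond C2-C9 breaks, which opens the five-membered ring. The hydrogen H1 changes partner from nitrogen to oxygen: N1-H1 breaks and O3-H1 forms. In the same step C10-O3 drops to a single bond and C9-N1 rises to a double bond. At the saddle point, six of the seven named atoms form a ring, and the seventh lies outside it. The product `[CH2:9]=[N:1]CC[CH2:2][CH:10]([NH2:7])[OH:3]` is an open chain that runs from the terminal methylene carbon C9, double-bonded to N1, through two methylene groups and C2 to C10, which now bears a hydroxyl group, the amino group with N7 and one hydrogen. Measured from the separated molecules, the two barriers share one level, B3LYP-D3(BJ)/def2-SVP, which also gave geometries and harmonic frequencies; each gas counts as ideal, 1 atm, 298.15 K; in this class two molecules meet at the saddle point. To the electronic barrier are added the changes in zero-point energy and thermal enthalpy and the entropy term, which is minus the temperature times the change in entropy. A correction of +12.2 kcal/mol leads from this step's barrier of 68.2 kcal/mol in electronic energy to 80.4 kcal/mol in free energy. +13.8 kcal/mol is the entropy term by itself: where two molecules moved and turned freely, one unit does so at the saddle point, and the rest has become vibration. Four in five of 92 counted steps of the class show a correction from +9.6 kcal/mol to +12.6 kcal/mol, median +11.3 kcal/mol; this step's correction lies inside that range. The rule to carry over: electronic barrier plus 11.3 kcal/mol gives the barrier in free energy, within 1.7 kcal/mol for at least four in five counted steps. Here: 68.2 kcal/mol plus 11.3 kcal/mol makes 79.5 kcal/mol, against 80.4 kcal/mol computed: 0.9 kcal/mol apart, inside the margin. B3LYP-D3(BJ)/def2-SVP puts this step's electronic barrier too low: on the same geometries ωB97M-V/def2-TZVP gives 77.3 kcal/mol.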